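`C1CCC(C2([S@@H+:1][SiH2-:4])CC2)C1`

Take the left-hand structure and read it atom by atom with me. S1 has three neighbours: the hydrogen H1, the silicon Si4, and a carbon of a three-membered ring. That ring carbon also bears a cyclopentyl group. Si4 has S1 as its neighbour and carries two hydrogens. What about formal charges? S1 is drawn with a plus and Si4 with a minus.

Here is the step as drawn: `C1CCC(C2([S@@H+:1][SiH2-:4])CC2)C1>>C1CCC(C2([S:1][SiH3:4])CC2)C1`. What do you see change? S1-H1 breaks and Si4-H1 forms. On the right, the formal charges are gone, and the silicon carries three hydrogens. The three-membered ring and the five-membered ring stand on both sides as drawn.

As drawn, from left to right, this step is a shift of a hydrogen from sulfur to silicon in the Lewis adduct of a silylene with a single thiol molecule, the second half of the insertion into the S-H bond, computed in the gas phase.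

Where do the structures come from? The saddle point and the minima on both sides were optimised at B3LYP-D3(BJ)/def2-SVP, and every other level you meet today is a single point on those structures. You have three things to ask, then. How high is this barrier at each level? What reaction energy comes with it? And how far does each single point lie from the level of the optimisation?

One convention comes first: unless something else is named, barriers are counted from the reactant at its lowest located minimum and given in electronic energy, in the gas phase, at B3LYP-D3(BJ)/def2-SVP.

Where do you start? The calculation places this hydrogen shift at a barrier of 16.9 kcal/mol at B3LYP-D3(BJ)/def2-SVP in the gas phase, in electronic energy, above the reactant at its lowest located minimum. Now take the single points, one functional after another and one basis set after another. The first of them brings a barrier of 19.2 kcal/mol at B3LYP-D3(BJ)/6-31G(d)//B3LYP-D3(BJ)/def2-SVP in the gas phase, in electronic energy, above the reactant at its lowest located minimum. Turn to the other functional on your list, and you find a barrier of 19.3 kcal/mol at M06-2X/6-311+G(d,p)//B3LYP-D3(BJ)/def2-SVP in the gas phase, in electronic energy, above the reactant at its lowest located minimum. Its second basis set brings a barrier of 20.1 kcal/mol at M06-2X/def2-TZVP//B3LYP-D3(BJ)/def2-SVP in the gas phase, in electronic energy, above the reactant at its lowest located minimum.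

What about the product end of the step? Here the optimisation level itself comes with a reaction energy of -42.7 kcal/mol at B3LYP-D3(BJ)/def2-SVP in the gas phase, in electronic energy, between the reactant and the product, each at its lowest located minimum. The first single point brings a reaction energy of -43.6 kcal/mol at B3LYP-D3(BJ)/6-31G(d)//B3LYP-D3(BJ)/def2-SVP in the gas phase, in electronic energy, between the reactant and the product, each at its lowest located minimum. Moving on, you find a reaction energy of -44.2 kcal/mol at M06-2X/6-311+G(d,p)//B3LYP-D3(BJ)/def2-SVP in the gas phase, in electronic energy, between the reactant and the product, each at its lowest located minimum. The final entry is a reaction energy of -44.5 kcal/mol at M06-2X/def2-TZVP//B3LYP-D3(BJ)/def2-SVP in the gas phase, in electronic energy, between the reactant and the product, each at its lowest located minimum.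

Now return to the barrier and take the shifts, in the order you have just followed. For the first single point, in electronic energy in the gas phase, the change from B3LYP-D3(BJ)/def2-SVP to B3LYP-D3(BJ)/6-31G(d)//B3LYP-D3(BJ)/def2-SVP raises the barrier, counted from the reactant at its lowest located minimum, by 2.3 kcal/mol. Go on to the next one on your list: in electronic energy in the gas phase, the change from B3LYP-D3(BJ)/def2-SVP to M06-2X/6-311+G(d,p)//B3LYP-D3(BJ)/def2-SVP raises the barrier, counted from the reactant at its lowest located minimum, by 2.4 kcal/mol. And for the final one, in electronic energy in the gas phase, the change from B3LYP-D3(BJ)/def2-SVP to M06-2X/def2-TZVP//B3LYP-D3(BJ)/def2-SVP raises the barrier, counted from the reactant at its lowest located minimum, by 3.2 kcal/mol.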